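`CC(C)Oc1cccc(-[n:1]2[n:8][n:7][c:5](C)[n:2]2)c1`

Two bonds of the ring have to break, C5-N7 and N1-N8, and no new bond forms. N7 and N8 depart as dinitrogen, while N1, N2 and C5 remain as an open chain on the aryl ring. C5-N2 and N8-N7 remain in place, and both are drawn as triple bonds in the products. For the isopropoxy member the whole change is `CC(C)Oc1cccc(-[n:1]2[n:8][n:7][c:5](C)[n:2]2)c1>>CC(C)Oc1cccc([N-:1][N+:2]#[C:5]C)c1.[N:7]#[N:8]`. Both members start from a five-membered ring of four nitrogens and one carbon, with a methyl group on the carbon and an aryl ring on a nitrogen. They differ in one group on that aryl ring: isopropoxy in `C[c:5]1[n:7][n:8][n:1](-c2cccc(OC(C)C)c2)[n:2]1`, trifluoromethoxy in `C[c:5]1[n:7][n:8][n:1](-c2cccc(OC(F)(F)F)c2)[n:2]1`. The group stands meta to the ring carbon bonded to N1. It sits on no atom that loses a bond and on no neighbour of such an atom. The route from the group to the reacting atoms runs through the aryl ring to N1.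

What does this one exchange do to the barrier, and what does it do to the saddle point? For all energies in this account, energies are given in electronic energy at ωB97M-V/def2-TZVP//B3LYP-D3(BJ)/def2-SVP in the gas phase, unless something else is named, and a barrier is counted from the minimum at the reactant end of the path. For the step itself, from the trifluoromethoxy member to the isopropoxy member the barrier in electronic energy above the minimum at the reactant end of the path at ωB97M-V/def2-TZVP//B3LYP-D3(BJ)/def2-SVP in the gas phase goes up by 1.5 kcal/mol, from 45.5 kcal/mol to 47.0 kcal/mol.

The transition states come next. N1 is the reacting atom bonded to the aryl ring, and N1-N8 breaks at that atom. How far has this bond come in each member? C5-N7 is the other breaking bond, with C5 bearing the methyl group. How far has that one come? What charge sits on C5, N1, N8 and N7, and how evenly do the two bonds change? For these quantities, by bond order is meant the Wiberg bond order in the IAO basis, by charge the IAO charge, at B3LYP-D3(BJ)/def2-SVP. Set side by side, the two members are about the same in the mean share of their change in bond order that the two breaking bonds have made, the charge on C5, the charge on N1, the charge on N8, the charge on N7 and the synchronicity, all at the transition state. As for the position on the path, the transition state is late in both members.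

Each path ends with dinitrogen and a chain in which N1 carries a formal negative charge and N2 a formal positive charge. For that end of the path, the reaction energy in electronic energy between the minima at the two ends of the path at ωB97M-V/def2-TZVP//B3LYP-D3(BJ)/def2-SVP in the gas phase for the isopropoxy member, 20.3 kcal/mol, is higher than that for the trifluoromethoxy member, 18.3 kcal/mol.

A second pair of barriers remains, from the method of the geometries. The isopropoxy path comes to a barrier of 39.5 kcal/mol in electronic energy above the minimum at the reactant end of the path at B3LYP-D3(BJ)/def2-SVP in the gas phase for the isopropoxy member. Beside it stands a barrier of 38.1 kcal/mol in electronic energy above the minimum at the reactant end of the path at B3LYP-D3(BJ)/def2-SVP in the gas phase for the trifluoromethoxy member.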